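Read the groups on and beside the reacting atoms straight off the drawing: `C[N+:7](=[CH2:4])[CH-:3]/[CH:6]=[C:2](/C(F)(F)F)[CH3:5]>>C[N:7]([CH3:4])/[CH:3]=[CH:6]\[C:2](C(F)(F)F)=[CH2:5]`. The step drawn here, read from left to right, is a [1,6] shift of hydrogen from a methyl group, cis to the dipole on the far carbon of the vinyl group, to the methylene end of a vinyl azomethine ylide, giving an N-methyl-1-aminodiene. On the left, H5 is bonded to C5, a methyl carbon attached to C2, and a trifluoromethyl group stands on that same C2. C2 is double-bonded to C6. The other reacting carbon, C4, is a methylene end, double-bonded to N7. N7 carries a formal plus charge and a methyl group of its own, and C3, the carbon next to N7, carries a formal minus charge. C3 and C6 each bear one hydrogen. On the right stands a single uncharged molecule, an isomer of the one on the left: an amine nitrogen, N7, bearing two methyl groups, attached at C3 to a chain of four carbons, C3, C6, C2 and C5, with double bonds at each end. The new bond is H5-C4, which turns C4 into the second methyl group on N7. H5-C5 is lost, and C5 becomes a methylene end on C2. N7-C4 drops to a single bond, and C2-C6 drops to a single bond. C5-C2 rises to a double bond, and C6-C3 rises to a double bond. The drawing places N7 and C2 cis on the C6-C3 double bond. Each reaction energy is the difference between the reactant and the product, each at its lowest located minimum: what the product side has, less what the reactant side has; in this class one molecule becomes another; everything here is at B3LYP-D3(BJ)/def2-SVP in the gas phase, the geometries and harmonic frequencies too; 298.15 K, every species an ideal gas at 1 atm; the entropy term means minus the temperature times the entropy of the product side less that of the reactant side, so lost entropy shows as a plus. The electronic reaction energy of this step, -16.7 kcal/mol, becomes -15.3 kcal/mol in free energy: the correction amounts to +1.4 kcal/mol. The entropy term, taken alone, is +1.0 kcal/mol: the number of molecules does not change, so translation stays and most of rotation too; the remaining +0.4 kcal/mol of the correction comes from zero-point energy and thermal enthalpy. Taking every class together, over 17,607 computed steps in which one molecule becomes another, none larger than 26 non-hydrogen atoms, the correction has a median of +0.1 kcal/mol, and four in five lie between -1.6 kcal/mol and +3.1 kcal/mol; for a step whose class is not counted, that gives the rule by the count of molecules: the electronic reaction energy as it stands, margin 3.0 kcal/mol. The 127 steps counted for this class have their median correction at +1.4 kcal/mol, and four in five of the corrections lie between +0.3 kcal/mol and +2.5 kcal/mol; this step lies inside that range. The class's rule gives a further step's reaction energy in free energy as its electronic reaction energy plus 1.4 kcal/mol, and its margin is 1.1 kcal/mol, which is that range's greatest distance from the median and holds at least four in five of the counted corrections; it is the correction's spread that the margin measures: how accurate the reaction energy is at this level is another matter; a class whose margin is over half of its median (1.1 kcal/mol on 1.4 kcal/mol) settles the correction's sign in four cases of five and leaves its size between +0.3 kcal/mol and +2.5 kcal/mol: the sign carries over, the amount does not. Here the rule by the count of molecules leaves -16.7 kcal/mol as it stands, and the calculation gives -15.3 kcal/mol: a gap of 1.4 kcal/mol, inside that rule's margin of 3.0 kcal/mol. The class's rule on this step: -16.7 kcal/mol plus 1.4 kcal/mol gives -15.3 kcal/mol, which is the computed value to the tenth; here the class's rule comes nearer.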